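`FC(F)(F)[C:1](/[CH:9]=[CH:2]/CCC[CH:8]=[CH2:5])=[CH2:7]`

A: Start with the groups. A trifluoromethyl group sits on C1, which also carries a double bond to the methylene end C7 and a single bond to C9. C9 is double-bonded to C2. From C2 a chain of three methylene groups runs to C8, and C8 is double-bonded to the methylene end C5. The step as drawn: `FC(F)(F)[C:1](/[CH:9]=[CH:2]/CCC[CH:8]=[CH2:5])=[CH2:7]>>FC(F)(F)[C:1]1=[CH:9][C@H:2]2CCC[C@H:8]2[CH2:5][CH2:7]1`

B: What changes in the bonds?

A: C2-C8 and C7-C5 form. C9-C1 rises to a double bond, while C2-C9, C1-C7 and C8-C5 each drop to a single bond. The product as drawn has a six-membered ring fused to a five-membered ring. The step drawn here, read from left to right, is an intramolecular Diels-Alder reaction. In the calculation, the ring fusion at the saddle point is cis.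

B: Then the open questions. How high is the barrier, from where is it counted, and how does the number move with the level of theory?

A: First the convention. Unless the sentence names something else, read every energy as electronic energy at ωB97M-V/def2-TZVP on geometries from B3LYP-D3(BJ)/def2-SVP in the gas phase and every barrier as measured from the reactant at its lowest located minimum. The climb to the saddle point comes out as a 24.5 kcal/mol barrier in electronic energy above the reactant at its lowest located minimum at ωB97M-V/def2-TZVP//B3LYP-D3(BJ)/def2-SVP in the gas phase.

B: The reactant is one molecule. Which other starting point does the path offer?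

A: The minimum at its reactant end. From there the calculation has a 22.4 kcal/mol barrier in electronic energy above the minimum at the reactant end of the path at ωB97M-V/def2-TZVP//B3LYP-D3(BJ)/def2-SVP in the gas phase.

B: Now the level. What do the other levels give on the same geometries?

A: With the saddle point and the minima on both sides kept as optimised at B3LYP-D3(BJ)/def2-SVP, the barrier in electronic energy above the reactant at its lowest located minimum in the gas phase comes to 19.1 kcal/mol at B3LYP-D3(BJ)/def2-SVP, 21.8 kcal/mol at B3LYP-D3(BJ)/def2-TZVP, 22.9 kcal/mol at M06-2X/6-311+G(d,p), 21.6 kcal/mol at M06-2X/6-31G(d) and 24.5 kcal/mol at ωB97M-V/def2-TZVP.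

B: And the shift of each against the level of the geometries?

A: Keeping the functional, going from B3LYP-D3(BJ)/def2-SVP to B3LYP-D3(BJ)/def2-TZVP//B3LYP-D3(BJ)/def2-SVP, in electronic energy in the gas phase, raises the barrier, counted from the reactant at its lowest located minimum, by 2.7 kcal/mol. With a change of functional, going from B3LYP-D3(BJ)/def2-SVP to M06-2X/6-311+G(d,p)//B3LYP-D3(BJ)/def2-SVP, in electronic energy in the gas phase, raises the barrier, counted from the reactant at its lowest located minimum, by 3.8 kcal/mol. Likewise, going from B3LYP-D3(BJ)/def2-SVP to M06-2X/6-31G(d)//B3LYP-D3(BJ)/def2-SVP, in electronic energy in the gas phase, raises the barrier, counted from the reactant at its lowest located minimum, by 2.5 kcal/mol.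

B: Where does the step lead?

A: The step has a reaction energy that comes to -43.3 kcal/mol in electronic energy between the minima at the two ends of the path at ωB97M-V/def2-TZVP//B3LYP-D3(BJ)/def2-SVP in the gas phase. It also has a reaction energy that comes to -40.4 kcal/mol in electronic energy between the minima at the two ends of the path at B3LYP-D3(BJ)/def2-SVP in the gas phase.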